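`c1c[n:4][c:1]([N:6]=[N+:5]=[N-:2])o1`

A: Start with what is drawn. The ring has five atoms, one oxygen and one nitrogen among them, and C1 sits between those two. The ring nitrogen is N4. C1 also carries the azide chain: N6 is attached to C1, N5 stands in the middle with a formal plus charge, and N2 is the end atom with a formal minus charge. The other two ring atoms are carbons that bear only hydrogen.

B: And the step itself?

A: As drawn, it runs `c1c[n:4][c:1]([N:6]=[N+:5]=[N-:2])o1>>c1c[n:4]2[n:2][n:5][n:6][c:1]2o1`.

A: As drawn, from left to right, this step is an azide-tetrazole ring closure.

B: Take it atom by atom. Which two atoms meet?

A: N4 and N2. In the reactant they are four bonds apart, through C1, N6 and N5. N4-N2 is the one bond that forms, and no bond breaks. The drawn product has a second five-membered ring, which shares an edge with the first. Its atoms are N4, N2, N5, N6 and C1. The drawn formal charges are gone from that structure.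

B: What about the bonds already there?

A: A word on terms: the charges are IAO charges and the bond orders are of Wiberg's kind, in the IAO basis. Three bonds keep their atoms and change in computed bond order: C1-N6, N5-N2 and C1-N4. In the drawing, C1-N4 is aromatic on both sides, and N5-N6 also changes, from double to aromatic.

B: Then these are the open questions. Where on the path does the transition state lie? How high is it? And in how many stages do the bonds change?

A: Let us walk the path from the reactant end. For all that comes, energies are given in electronic energy at B3LYP-D3(BJ)/def2-SVP in the gas phase, unless something else is named, and a barrier is counted from the minimum at the reactant end of the path. The pair to watch is N4 and N2: at 3% of the stretch of the path in which the bonds change the electronic energy at B3LYP-D3(BJ)/def2-SVP in the gas phase is 19.7 kcal/mol above the minimum at the reactant end of the path, with N4-N2 at 2.40 Å (bond order 0.11).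

B: Stay with that same pair. Where does it stand in the middle of the stretch?

A: There, at 50% of that stretch the energy is 29.4 kcal/mol, with N4-N2 at 1.92 Å (bond order 0.50). At 50% of that stretch the path is not yet at its end: the energy there lies 14.0 kcal/mol above the minimum at the product end of the path. The step has a reaction energy of 15.4 kcal/mol in electronic energy between the minima at the two ends of the path at B3LYP-D3(BJ)/def2-SVP in the gas phase.

B: Where is the transition state?

A: The transition state lies at 54% of the stretch of the path in which the bonds change, and judged by how far the bond changes have come, the transition state is central.

B: At which place on the stretch does the new bond reach the middle of its change?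

A: N4-N2 is half changed at 58% of the stretch of the path in which the bonds change.

B: And the stages?

A: Along the path the bonds change in one stage.

B: How high is the saddle point?

A: The calculation gives a barrier of 29.5 kcal/mol in electronic energy above the minimum at the reactant end of the path at B3LYP-D3(BJ)/def2-SVP in the gas phase. Beside it stands a barrier of 27.3 kcal/mol in electronic energy above the minimum at the reactant end of the path at ωB97M-V/def2-TZVP//B3LYP-D3(BJ)/def2-SVP in the gas phase.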